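`c1ccc([C:6]#[N+:7][S-:8])cc1.c1ccc(C[C:4]#[CH:9])nc1>>c1ccc(-[c:6]2[n:7][s:8][cH:9][c:4]2Cc2ccccn2)cc1`

`c1ccc([C:6]#[N+:7][S-:8])cc1.COC(=O)CC[C:4]#[CH:9]>>COC(=O)CC[c:4]1[c:6](-c2ccccc2)[n:7][s:8][cH:9]1`

Each of the two reactions drawn here, read from left to right, is a 1,3-dipolar cycloaddition of a nitrile sulfide to an alkyne.

In the 2-pyridyl member and the (methoxycarbonyl)methyl member alike, the dipole is benzonitrile sulfide: a phenyl ring stands on C6, C6 is triple-bonded to N7, and N7 is bonded to S8. N7 carries the formal positive charge and S8 the formal negative one. The partner in both is a terminal alkyne with the triple bond C4-C9: C9 bears a hydrogen and C4 bears a methylene carbon. In both reactions two bonds form, C6-C4 and S8-C9, and no drawn bond breaks. C6-N7 and C4-C9 are triple bonds on the left of the drawing and ring bonds on the right.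

Each product contains a five-membered ring, an isothiazole, with sulfur and nitrogen as neighbours. Its atoms run C6, N7, S8, C9, C4 around the ring; C6 keeps the phenyl ring, C9 its hydrogen and C4 the methylene carbon.

The one change lies on that methylene carbon, which is next to the reacting atom C4 and has no drawn bond that forms or breaks. In the 2-pyridyl member it bears a pyridine ring, joined through the ring carbon beside the ring nitrogen. In the (methoxycarbonyl)methyl member it bears a second methylene carbon, which carries a methyl ester group.

Electronic energy and the level B3LYP-D3(BJ)/def2-SVP apply to every barrier here; the energies in both media rest on the geometries optimised in the gas phase; no lower barrier is named where the two lie within 1.0 kcal/mol; a barrier means, for both members, the height above the separated molecules.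

The barriers in the gas phase are 5.2 kcal/mol for the 2-pyridyl member and 7.3 kcal/mol for the (methoxycarbonyl)methyl member: the 2-pyridyl member has the lower barrier, by 2.1 kcal/mol.

For the 2-pyridyl member the barrier in a conductor-like polarizable continuum model of acetonitrile is 7.8 kcal/mol, for the (methoxycarbonyl)methyl member it is 9.9 kcal/mol; the gap is 2.1 kcal/mol, and the lower barrier is the 2-pyridyl member's.

The barriers move by +2.6 kcal/mol for the 2-pyridyl member and by +2.6 kcal/mol for the (methoxycarbonyl)methyl member between the gas phase and the conductor-like model of acetonitrile; the gap, the (methoxycarbonyl)methyl member's barrier less the 2-pyridyl member's, stays at +2.1 kcal/mol: unchanged to the tenth.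

Over 383 counted pairs, made of 291 reactions of this class, the same change of medium moves a barrier by 2.4 kcal/mol in the median and a pair's gap by 0.2 kcal/mol, sizes without sign; eight of ten gaps move by 0.6 kcal/mol or less; 134 of the pairs have a gap that is called in the gas phase: in the conductor-like model of acetonitrile the order is kept in 101 of these, turned round in none and too close to call in 33; this pair is among those counted.

As for a further pair of this class, the gap in the gas phase carries over to the conductor-like model of acetonitrile as it is, within 0.6 kcal/mol in eight cases of ten; the barriers themselves move at least twice as far: 2.4 kcal/mol in the median against 0.2 kcal/mol; these numbers leave aside how near the continuum model comes to the truth.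

This pair's own move of the gap, 0.0 kcal/mol, lies within the 0.6 kcal/mol that covers eight cases of ten; the 2-pyridyl member has the lower barrier in the gas phase and in the conductor-like model of acetonitrile alike: the order holds.

How often such an estimate holds was counted on some computed cases of the class; for further cases it may hold less often.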